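Start with what the forecaster had on the desk, and what it lacked. It had the two drawn structures, `C=[C:7]([C:4](=O)O)[C:3](N)=[C:2](N)N` going to `C=C=C(N)C(N)(N)C(=O)O`, the list of bonds that change, and the name of the method. It had no energy, no length and no bond order from any calculation. You are in the same position for the next minute, so look at the drawing with me.

What moves? The carboxyl carbon C4 sits on C7 in the reactant and on C2 in the product. C4-C7 breaks and C4-C2 forms. Between the two ends lies C3, so the reacting atoms C4, C7, C3 and C2 make a ring of four atoms at the transition state. C2 carries two amino groups and C3 carries one. C7 also bears a terminal methylene group, and in the product that end is drawn as an allene.

How did the reasoning go from there? The forecaster reasoned that a carbon group hopping across three carbons must bridge both ends, and it expected such a geometry to be awkward and costly. It thought the amino groups would push density toward the incoming carboxyl carbon, and that this push should take something off the barrier. The forecaster judged that the product gives up the conjugation of the reactant, so it expected a transition state looking like the product. The new bond should then be the tighter of the two, and the old one was expected to be strongly stretched.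

Now the geometry. You begin with the bond that has to be made: the optimised saddle point has C4-C2 measuring 1.66 Å at the transition state, against C4-C2 measuring 1.54 Å at the product end of the path. On this distance, the blind forecast of 1.95 Å for C4-C2 at the transition state is 0.29 Å longer than the calculated value. And the bond that has to go? In the starting minimum you find C4-C7 measuring 1.50 Å at the reactant end of the path, and at the top of the path C4-C7 measuring 1.70 Å at the transition state. The forecast of 2.15 Å for C4-C7 is 0.45 Å longer than the calculated value.

Lengths are one way to look at a saddle point; bond orders are another. A word on definitions: the charges are IAO charges and the bond orders are of Wiberg's kind, in the IAO basis, at B3LYP-D3(BJ)/def2-SVP. The migrating carbon is tied to both ends at once, with a bond order of 0.75 for C4-C2 at the transition state and a bond order of 0.69 for C4-C7. How far has each bond travelled? In the calculation C4-C2 has made 83% of its change in bond order, while C4-C7 has made 30% of its change in bond order. For the pair as a whole, the two forming and breaking bonds have made 56% of their change in bond order on average. Where does that place the saddle point along the path? The blind forecast that the transition state would be late does not hold: the saddle point is central.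

What remains is the height of the climb. You need the convention before any energy: what follows is electronic energy at ωB97M-V/def2-TZVP on geometries from B3LYP-D3(BJ)/def2-SVP in the gas phase wherever nothing else is named, with each barrier counted from the minimum at the reactant end of the path. The computed path shows a 15.2 kcal/mol reaction energy in electronic energy between the minima at the two ends of the path at ωB97M-V/def2-TZVP//B3LYP-D3(BJ)/def2-SVP in the gas phase. How high is the top? With three functionals side by side, keeping the structures of the saddle point and of the minima on both sides as B3LYP-D3(BJ)/def2-SVP gave them, the barrier in electronic energy above the minimum at the reactant end of the path in the gas phase is 61.8 kcal/mol at B3LYP-D3(BJ)/def2-SVP, 62.5 kcal/mol at M06-2X/def2-TZVP and 59.2 kcal/mol at ωB97M-V/def2-TZVP. Set against the number for the top, the blind forecast of 40.0 kcal/mol for the barrier in electronic energy above the minimum at the reactant end of the path at ωB97M-V/def2-TZVP//B3LYP-D3(BJ)/def2-SVP in the gas phase lies 19.2 kcal/mol under the calculated value.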